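Which groups sit on the atoms that react? The reaction as drawn is `CN(C)C(=O)[CH:8]=[N+:2]=[N-:5].C[C:4]1=[CH:3]C1>>CN(C)C(=O)[C@@H:8]1[N:2]=[N:5][C@:4]2(C)C[C@H:3]12`. On the left stands a diazo compound. Its carbon C8 carries one hydrogen and the carbonyl carbon of a dimethylamide group, and it is doubly bonded to N2. N2 bears a formal positive charge and is doubly bonded to the terminal nitrogen N5, which bears a formal negative charge. The partner is a methylcyclopropene, a three-membered carbon ring in which C3 and C4 are joined by the double bond. C4 carries the methyl group, C3 carries one hydrogen, and the remaining ring atom is a methylene carbon bonded to both.

Which bonds must change? In the product C8 is bonded to C3 and N5 is bonded to C4, so two new bonds form, C8-C3 and N5-C4. C8-N2 drops to a single bond, and C3-C4 drops to a single bond.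

What does the product look like? C8, N2, N5, C4 and C3 make up a five-membered ring, and N2 and N5 are joined in it by a double bond. That ring shares the edge between C3 and C4 with the three-membered ring, which keeps its methylene carbon. C8 keeps its hydrogen and the dimethylamide group, C4 its methyl group and C3 its hydrogen. Neither nitrogen bears a formal charge any more, and C8, C3 and C4 are the three stereocentres of the drawn product.

Which atoms meet at the saddle point? The pairing is C8 with C3 and N5 with C4, so the carbon with the methyl group ends up on nitrogen and the carbon with the dimethylamide group ends up on the ring carbon with the hydrogen. The optimised saddle point has the reacting atoms in a ring of five atoms, and the amide carbonyl group is s-trans to the reacting C8-N2 double bond.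

What does the passage over that ring of atoms cost?

Energies are electronic, at B3LYP-D3(BJ)/def2-SVP; the barrier is counted from the complex of the two partners; each number in a solvent rests on single points at the gas-phase geometries and is set against the gas phase; 0.5 kcal/mol or less counts as about the same. For this step the calculation finds a barrier of 15.7 kcal/mol in the gas phase. In acetonitrile the conductor-like model lowers the barrier by 0.2 kcal/mol and SMD lowers it by 0.3 kcal/mol: both count as about the same as in the gas phase. In toluene the conductor-like model lowers the barrier by 0.1 kcal/mol and SMD leaves it unchanged to the tenth of a kcal/mol: both count as about the same as in the gas phase. In the conductor-like model the barrier comes out about the same in acetonitrile and in toluene: 0.1 kcal/mol apart.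

Charges are IAO charges. The labelled atoms are C8, N2 and N5 of the diazo unit and C3 and C4 of the ring double bond; at them C8-C3 and N5-C4 form, and C8-N2 and C3-C4 drop to single bonds. At the transition state the labelled atoms bear 0.28 e less charge, signs aside, than at the reactant end of the path. Of every 100 steps computed alike whose labelled atoms bear over 0.10 e less charge, signs aside, at the transition state, acetonitrile in the conductor-like model lowers the barrier in 31, leaves it about the same in 38 and raises it in 31: this step is one of the 38 with about the same barrier; in SMD acetonitrile leaves this step's barrier about the same.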